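What could the forecaster see? The structures, the list of changing bonds, and the question. What not? Any number from the calculation. I keep that split in mind and go through it myself.

I read the reactant, `C[C:9](O)([OH:1])[CH:8](C)[C:3](O)=[O:2]`. C9 carries a methyl group and two hydroxyl groups, one of them O1 with H1. C9 is bonded to C8. C8 carries a methyl group and is bonded to C3, the carbon of the acid group, where O2 is the doubly bonded oxygen. The products are `C[C:9](O)=[O:1]` and `C[CH:8]=[C:3](O)[OH:2]`. So I list the changes. O2-H1 forms. O1-H1 breaks. C9-C8 breaks. C9-O1 rises to a double bond, C3-C8 rises to a double bond, and C3-O2 drops to a single bond. The reacting atoms O1, H1, O2, C3, C8 and C9 close a ring of six atoms at the transition state.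

Now the forecast. The forecaster reasoned that the second hydroxyl group on C9 would support the carbonyl group developing there. It thought the methyl group on C8 would help the alkene character growing at that carbon. The forecaster judged O2 to be a good place to receive the hydrogen. Against these helps, the forecaster argued that the enol product should be costly in energy. It reasoned that cutting a carbon-carbon single bond with no acid or base partner should cost much, so that the barrier should be set accordingly. For the geometry, the forecaster expected C9-C8 to be stretched but not gone. It expected H1 to lie between the two oxygens, somewhat closer to O2. From this the forecaster concluded that the transition state would be central.

The RGD1 data set reports no path followed from this saddle point at a DFT level; it assigned the saddle point to this reaction with a trained classifier. The saddle point and the energies are the set's: electronic energies at B3LYP-D3/TZVP in the gas phase, each side as the set optimised it, each molecule on its own. Ours, at B3LYP-D3(BJ)/def2-SVP on the set's geometries, are the bond orders (Wiberg, IAO basis) and the IAO charges.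

I begin with the hydrogen. The optimised saddle point has O2-H1 at 1.18 Å at the transition state and O1-H1 at 1.25 Å. On the new oxygen-hydrogen contact, the forecast of 1.25 Å for O2-H1 is 0.07 Å longer than the calculated value and counts as a hit.

Next the carbon-carbon bond. I find C9-C8 at 2.21 Å. The forecast of 2.10 Å for C9-C8 is 0.11 Å shorter than the calculated value and counts as a hit.

Now the bond orders of the three forming and breaking bonds. The saddle point shows a bond order of 0.46 for O2-H1, a bond order of 0.41 for O1-H1 and a bond order of 0.35 for C9-C8. Around the rest of the ring I note a bond order of 1.34 for C9-O1, a bond order of 1.35 for C3-C8 and a bond order of 1.30 for C3-O2.

How far has each bond come? For the hydrogen transfer, O2-H1 has made 50% of its change in bond order, and O1-H1 has made 49% of its change in bond order. At the transition state, O2-H1 and O1-H1 are about equally far along. For the carbon-carbon bond, C9-C8 has made 62% of its change in bond order at the transition state. Over all three, the three forming and breaking bonds have made 54% of their change in bond order on average. The calculation also yields a synchronicity of 0.93 at the transition state. As to where the saddle point lies between the two sides: the blind forecast that the transition state would be central holds: the transition state is central.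

The energies remain. The step comes with a reaction energy of 29.6 kcal/mol. For the way back there is a reverse barrier of 4.7 kcal/mol above the separate products. In the forward direction the calculation gives a barrier above the reactant that comes to 34.2 kcal/mol. For that height, the blind forecast of 38.0 kcal/mol for the barrier lies 3.8 kcal/mol over the calculated value.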